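In `C[N+:3](C)([O-:7])[CH2:5][CH:8](CC#N)CC#N>>C[N:3](C)[OH:7].N#CC[C:8](CC#N)=[CH2:5]` the bonds to be made and broken are these: H8-O7 forms, and H8-C8 and C5-N3 break.

As drawn, from left to right, this step is a Cope elimination.

The reactant, `C[N+:3](C)([O-:7])[CH2:5][CH:8](CC#N)CC#N`, is a tertiary amine oxide. Its nitrogen, N3, carries a formal positive charge and is bonded to two methyl groups, to the oxygen O7, which carries a formal negative charge, and to the methylene carbon C5. C5 is bonded in turn to C8, a carbon that bears the hydrogen H8 and two cyanomethyl groups. O7 and H8 stand at the two ends of a chain that runs through N3, C5 and C8.

The products are two separate neutral molecules. In the hydroxylamine `C[N:3](C)[OH:7]`, O7 now bears the former H8, and neither N3 nor O7 carries a formal charge. In the alkene `N#CC[C:8](CC#N)=[CH2:5]`, C8-C5 rises to a double bond, with C5 as a terminal methylene end and C8 as the carbon that bears both cyanomethyl groups.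

In this class one molecule passes through the saddle point; its barriers here are measured from the reactant at its lowest located minimum, at B3LYP-D3(BJ)/def2-SVP, gas phase, on that level's own geometries and harmonic frequencies. At absolute zero the vibrations still hold energy, the zero-point energy; its change up to the saddle point corrects the electronic barrier. The correction of -4.6 kcal/mol carries this step's electronic barrier, 18.7 kcal/mol, to the barrier with zero-point energy, 14.1 kcal/mol. Among 86 steps of this class the correction runs from -4.8 kcal/mol to -3.6 kcal/mol in four cases of five, with -4.3 kcal/mol as its median; the step told here lies inside that range. The rule to carry over: electronic barrier less 4.3 kcal/mol gives the barrier with zero-point energy, within 0.7 kcal/mol for at least four in five counted steps. Here: 14.4 kcal/mol with the median correction, 14.1 kcal/mol by the calculation: 0.3 kcal/mol apart, inside the margin.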